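I start with the drawing. The step is `CO[B:3](OC)[C:7](C)(C)[C:1]#[CH:6].FC(F)(F)[CH:5]=[O:4]>>CO[B:3](OC)[O:4][C@H:5](C(F)(F)F)[CH:6]=[C:1]=[C:7](C)C`. B3 carries two methoxy groups and sits on C7. C7 also bears two methyl groups and is joined to C1. C1 is the inner carbon of the triple bond, and C6 is its outer end, with one hydrogen. In the partner, C5 is the aldehyde carbon. It bears the trifluoromethyl group and one hydrogen, and it is double-bonded to O4. On the left, C5 has no bond to C6, and B3 has no bond to O4. B3 has three substituents there: two oxygens and C7.

The step drawn here, read from left to right, is a propargylboration of an aldehyde, in which the far end of the triple bond takes the carbonyl carbon over a ring of six.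

Now I list what must change. C6-C5 forms. B3-O4 forms. C7-B3 breaks. That makes two bonds formed and one broken. O4-C5 drops to a single bond, C1-C6 drops to a double bond, and C1-C7 rises to a double bond. On the right, B3 bears three oxygens, and C5 bears O4, C6 and the trifluoromethyl group. C7 keeps its two methyl groups and has a double bond to C1. I walk the ring atom by atom: B3, C7, C1, C6, C5, O4, and back to B3. I commit to that list.

I fix my terms now. By bond order is meant the Wiberg bond order in the IAO basis, by charge the IAO charge. Energies need a convention too. Unless something else is named, barriers are counted from the complex of the two partners and given in electronic energy, in the gas phase, at B3LYP-D3(BJ)/def2-SVP.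

I keep my eye on C6-C5, B3-O4 and C7-B3. At 2% of the stretch of the path in which the bonds change, the electronic energy at B3LYP-D3(BJ)/def2-SVP in the gas phase is 4.0 kcal/mol above the complex of the two partners, with C6-C5 at 2.89 Å (bond order 0.04), B3-O4 at 2.23 Å (0.15), C7-B3 at 1.63 Å (0.85).

Where does the transition state lie? 41% of the stretch of the path in which the bonds change lies before the transition state.

How high does it stand? The calculation gives a barrier that comes to 7.6 kcal/mol above the complex of the two partners, in electronic energy at B3LYP-D3(BJ)/def2-SVP in the gas phase. Beside it stands a barrier that comes to 9.8 kcal/mol above the complex of the two partners, in electronic energy at ωB97M-V/def2-TZVP//B3LYP-D3(BJ)/def2-SVP in the gas phase.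

How far have the three bonds come at that saddle point? Early or late is judged here by the bond orders: on average the three forming and breaking bonds have come 25% of their way at the transition state (early under 40%, late over 60%), which makes it early; the place on the way, in per cent of the stretch, is a second measure.

Now the sequence. Along the path the bonds change in one stage. Do the bonds change together or one after the other? Along the path C7-B3 lags behind B3-O4. I mark the two bonds on the path. B3-O4 reaches half of its change at 46% of the stretch of the path in which the bonds change, and C7-B3 reaches half of its change at 67% of that stretch.

Then I return to C7-B3, B3-O4 and C6-C5. At 50% of the stretch of the path in which the bonds change, the electronic energy at B3LYP-D3(BJ)/def2-SVP in the gas phase is 7.2 kcal/mol above the complex of the two partners, with C6-C5 at 2.38 Å (bond order 0.23), B3-O4 at 1.63 Å (0.60), C7-B3 at 1.74 Å (0.67).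

The point at 50% of that stretch is not the path's end: its energy stands 66.2 kcal/mol above the minimum at the product end of the path. The whole path carries a -59.0 kcal/mol reaction energy between the minima at the two ends of the path, in electronic energy at B3LYP-D3(BJ)/def2-SVP in the gas phase.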